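How high is the barrier to turning the chlorophenyl ring of this molecule? Start from the drawing: `c1cc[c:5]([c:1]([cH:4]1)-[c:9]1[c:2]2n(n[cH:6]1)c([C@@](C)(Cc1ccccc1)C(=O)OCC)cc[n:8]2)[Cl:3]`. The source of both energies and geometries is OrbMol v2, a neural network potential. The moving bond is C9-C1, which joins the five-membered ring of the fused bicycle to the chlorophenyl ring, while the ester and the benzyl group hang from a quaternary carbon on the six-membered ring of the bicycle. The step is a turn about the bond linking two aromatic rings, through the flat form. Of the four atoms beside the axis, C6 bears a hydrogen, C2 belongs to a fused ring, C4 bears a hydrogen and C5 bears a chlorine. Going through the plane brings C2 past C4 and C6 past C5. A second flat form, C2 beside C5, was left out.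

A forecaster studied this drawing and set aside the ester and the benzyl-bearing quaternary centre, which sat across the bicycle and seemed to have no part in the turn. In the flat form named here, the forecaster saw chlorine lying against the small hydrogen H6 while H4 pointed towards C2 and the lone pair of N8, and judged this the easier of the two flat arrangements, the opposite one pushing chlorine into the fusion carbon and that lone pair. The five-membered ring, the forecaster reasoned, splayed its outward bonds wider than a six-membered ring, leaving the chlorine more room than in an ortho-chlorinated biphenyl. H4 was thought to gain a weak attraction to N8, flattening to recover conjugation between the rings, and angle opening at C9 and C1 to relieve much of the remaining strain at H6. From all this the forecaster settled on a modest barrier. The single chlorine was still taken to hold the minimum clearly twisted, with conjugation and the contact with N8 stopping it short of perpendicular.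

The potential was trained to match ωB97M-V/def2-TZVPD. Now follow the geometry along the path. The twist of one ring against the other goes from about 40° in the form it leaves to 0° at the saddle and to about 40° in the form it reaches. The torsion C2-C9-C1-C5 measures 180° at the saddle. Where C2 passes C4, the nearest approach is N8···H4 at 2.18 Å. At the saddle point, where C6 meets C5, H6···Cl3 is down to 2.46 Å. C9-C1 goes from 1.47 Å through 1.48 Å at the transition state to 1.47 Å. The angle C9-C1-C5 reads 126° at the saddle point, against 124° in the form it leaves and 124° in the form it reaches. Gas-phase electronic energy is meant, counted from the first minimum, where nothing else is named. The turn takes a climb of 2.2 kcal/mol in electronic energy to the saddle point, and it presents a barrier of 3.1 kcal/mol in free energy at 298 K, Grimme's treatment of low modes. The barrier is that of one starting conformer. The end lies at 0.0 kcal/mol in electronic energy against the start, which counts as level. In free energy at 298 K the end lies at 0.0 kcal/mol against the start. Now hold the forecast up to the calculation. For the barrier in electronic energy the forecast came to 3.0 kcal/mol, 0.8 kcal/mol too high. The guess for the twist at the start, 45°, lay about 5° too wide.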